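Question: for the cleavage of `O=C1CCN1c1ccccc1F` into `O=C=Nc1ccccc1F` and `C=C`, how high is the barrier, how long are the two breaking bonds at the transition state, and where along the change does that transition state lie?

The forecaster could see the drawn structures, the list of bonds that change, the level and the medium. It could see no energy, no length and no bond order from the calculation. With labels the step reads `O=[C:9]1[CH2:3][CH2:1][N:8]1c1ccccc1F>>O=[C:9]=[N:8]c1ccccc1F.[CH2:3]=[CH2:1]`. The reactant holds a four-membered ring made of C9, C3, C1 and N8. An oxygen atom is attached to C9, and the fluorophenyl group is attached to N8. C3-C9 breaks and C1-N8 breaks. C3-C1 rises to a double bond and N8-C9 rises to a double bond. The ring thus falls apart into two unsaturated fragments.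

The forecaster reasoned that a cleavage of this two-plus-two type is forbidden by orbital symmetry as an even, closed-shell process. It therefore expected an uneven transition state with separated charges. To the forecaster, letting C1-N8 go ahead would put positive charge on a primary methylene carbon, and it judged that arrangement poor. It thought that letting C3-C9 go ahead would leave negative charge on a methylene carbon, with the positive charge on C9 supported by the nitrogen lone pair and the oxygen. The forecaster concluded that C3-C9 should be the more stretched of the two bonds at the transition state, and that C1-N8 should be the less extended one. On the energy, the forecaster argued that opening the small ring would help, but that two sigma bonds would be exchanged for two pi bonds. It expected the products to lie above the reactant, and it guessed a barrier in the range it thought typical for thermal openings of four-membered rings. The forecaster judged that a transition state with both bonds stretched and the products above should be central.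

Now the geometry. In the optimised reactant the ring has a C3-C9 distance of 1.54 Å at the reactant end of the path and a C1-N8 distance of 1.47 Å. The saddle point, which has a single imaginary frequency of 671i cm-1, shows a C3-C9 distance of 1.93 Å at the transition state. The forecast of 2.20 Å for C3-C9 is 0.27 Å longer than the calculated value. The other ring bond comes out with a C1-N8 distance of 2.24 Å. On this carbon-nitrogen bond, the forecast of 2.00 Å for C1-N8 is 0.24 Å shorter than the calculated value. The guess that C3-C9 would be the more stretched of the two bonds does not hold: C1-N8 is stretched further.

The next question is how high the saddle point lies. A convention comes in at this point: unless something else is named, an energy here is an electronic energy at ωB97M-V/def2-TZVP on geometries from B3LYP-D3(BJ)/def2-SVP in the gas phase, and a barrier is counted from the minimum at the reactant end of the path. The products are reached with an 18.1 kcal/mol reaction energy in electronic energy between the minima at the two ends of the path at ωB97M-V/def2-TZVP//B3LYP-D3(BJ)/def2-SVP in the gas phase. Across the functionals and basis sets tried, the barrier in electronic energy above the minimum at the reactant end of the path in the gas phase, always with the saddle point and the minima on both sides as optimised at B3LYP-D3(BJ)/def2-SVP, comes to 58.0 kcal/mol at B3LYP-D3(BJ)/def2-SVP, 56.2 kcal/mol at B3LYP-D3(BJ)/6-31G(d), 52.4 kcal/mol at B3LYP-D3(BJ)/def2-TZVP, 59.8 kcal/mol at M06-2X/def2-TZVP and 59.6 kcal/mol at ωB97M-V/def2-TZVP. For the height of the climb, the blind forecast of 50.0 kcal/mol for the barrier in electronic energy above the minimum at the reactant end of the path at ωB97M-V/def2-TZVP//B3LYP-D3(BJ)/def2-SVP in the gas phase lies 9.6 kcal/mol under the calculated value.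

What remains is how far the bonds have changed at the saddle point. Here the bond orders are of Wiberg's kind, in the IAO basis and the charges are IAO charges, at B3LYP-D3(BJ)/def2-SVP. For the carbon-carbon bond of the ring, C3-C9 stands at 54% of its change in bond order at the transition state. For its partner, C1-N8 stands at 79% of its change in bond order. Over both, the two breaking bonds have made 67% of their change in bond order on average. As to the place of the saddle point along the change, the blind forecast that the transition state would be central does not hold: this is a late transition state.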